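`CC[C:7]#[N+:8][N-:5]C.CCOC(=O)[C:1]#[CH:3]`

Five atoms make the ring I am watching: C7, N8, N5, C3 and C1. I write the step down: `CC[C:7]#[N+:8][N-:5]C.CCOC(=O)[C:1]#[CH:3]>>CCOC(=O)[c:1]1[c:7](CC)[n:8][n:5](C)[cH:3]1`.

The step drawn here, read from left to right, is a 1,3-dipolar cycloaddition of a nitrile imine to an alkyne.

Now I read the left side, atom by atom. In `CC[C:7]#[N+:8][N-:5]C`, C7 carries the ethyl group and a triple bond to N8. N8 bears the positive charge. N5 bears the negative charge and the methyl group. So C7, N8 and N5 make a three-atom unit, and C7 and N5 are its two ends. In `CCOC(=O)[C:1]#[CH:3]`, C1 carries the ester group and a triple bond to C3. C3 carries the hydrogen. So C1 and C3 are the two ends of the alkyne.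

I match the ends. C7 must bond to C1. N5 must bond to C3. So C7-C1 forms and N5-C3 forms. N8 takes no new bond. It stays between C7 and N5 in the ring. On the right side, `CCOC(=O)[c:1]1[c:7](CC)[n:8][n:5](C)[cH:3]1` has both new bonds in place, with the ethyl group on C7, the methyl group on N5 and the ester group on C1. That settles the drawing. Those two new bonds are my gauges along the path.

Energies and bond orders come next, and I fix what they mean. Unless something else is named, an energy here is an electronic energy at B3LYP-D3(BJ)/def2-SVP in the gas phase and a barrier is counted from the complex of the two partners. The bond orders are of Wiberg's kind, in the IAO basis.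

Where does the transition state lie? The transition state comes at 21% of the stretch of the path in which the bonds change. I look at the gaps C7-C1 and N5-C3 at this point: once 21% of the stretch of the path in which the bonds change lies behind, the electronic energy at B3LYP-D3(BJ)/def2-SVP in the gas phase has come to 5.0 kcal/mol above the complex of the two partners; C7-C1 measures 2.50 Å (bond order 0.15), N5-C3 measures 2.23 Å (0.25).

How high is the barrier? The calculation gives a barrier of 5.0 kcal/mol above the complex of the two partners, in electronic energy at B3LYP-D3(BJ)/def2-SVP in the gas phase. Beside it stands a barrier of 6.5 kcal/mol above the complex of the two partners, in electronic energy at ωB97M-V/def2-TZVP//B3LYP-D3(BJ)/def2-SVP in the gas phase.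

How far along is the transition state, judged by its bond changes? Judged by how far the bond changes have come at the transition state, 14% on average (under 40% early, over 60% late), the transition state is early; the per cent of the stretch says where it lies on the way, which is another measure.

I note the shape of the whole path. The path has a single stage.

Then I return to C7-C1 and N5-C3 at the far side of the stretch: once 97% of the stretch of the path in which the bonds change lies behind, the electronic energy at B3LYP-D3(BJ)/def2-SVP in the gas phase has come to 88.4 kcal/mol below the complex of the two partners; C7-C1 measures 1.47 Å (bond order 1.21), N5-C3 measures 1.39 Å (1.22).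

The path goes on beyond the point at 97% of that stretch: the energy there is still 25.3 kcal/mol above the minimum at the product end of the path. The step comes with a -113.7 kcal/mol reaction energy between the minima at the two ends of the path, in electronic energy at B3LYP-D3(BJ)/def2-SVP in the gas phase.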